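How much does it cost to pull the sulfur out of this ring?

The step as drawn: `C[C:2]1(C)[C:8](C#N)=[CH:1][CH2:5][S:6]1(=O)=O>>C[C:2](C)=[C:8](C#N)[CH:1]=[CH2:5].O=[S:6]=O`.

The step drawn here, read from left to right, is a cheletropic loss of sulfur dioxide from a 3-sulfolene to a diene.

The reactant is a five-membered ring of one sulfur and four carbons. S6 carries two oxygens and is bonded to C2 and C5. C2 bears two methyl groups and is bonded to C8, which bears the cyano group. C8 and C1 share the ring's double bond, C1 carries one hydrogen, and C5 is a methylene. The drawing asks for two bonds to break, C2-S6 and C5-S6, and for none to form. In the carbon chain, C2-C8 rises to a double bond, C1-C5 rises to a double bond and C8-C1 drops to a single bond.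

So the two carbons that let go of S6 look different: one has two methyl groups, the other two hydrogens. Does that difference show up at the saddle point? How far has each bond stretched there, and how much of each is left?

The ring starts with C2-S6 measuring 1.88 Å at the reactant end of the path and C5-S6 measuring 1.84 Å. The saddle point, with a single imaginary frequency of 285i cm-1, shows 2.31 Å for C2-S6 and 2.42 Å for C5-S6 at the transition state.

The charges are IAO charges and the bond orders are of Wiberg's kind, in the IAO basis, at B3LYP-D3(BJ)/def2-SVP. On that count, the bond order of C2-S6 at the transition state, 0.33, and that of C5-S6, 0.28, are about the same. As for progress, C2-S6 has made 54% of its change in bond order at the transition state, and C5-S6 has made 62% of its change in bond order. The same structure carries a synchronicity of 0.93 at the transition state.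

And the carbon chain? The calculation has a C2-C8 bond order of 1.25 at the transition state, a C8-C1 bond order of 1.41 and a C1-C5 bond order of 1.44.

What is happening at the sulfur itself? Its two values are S6 with a charge of 1.88 e at the reactant end of the path and S6 with a charge of 1.49 e at the transition state.

Where does all this leave the saddle point between reactant and product? The transition state is central. Along the path the bonds change in one stage.

Now the cost, and how much it depends on the method. Unless something else is named, an energy here is an electronic energy at B3LYP-D3(BJ)/def2-TZVP on geometries from B3LYP-D3(BJ)/def2-SVP in the gas phase and a barrier is counted from the minimum at the reactant end of the path. In the calculation, level after level on the same structures (the saddle point and the minima on both sides, from B3LYP-D3(BJ)/def2-SVP), the barrier in electronic energy above the minimum at the reactant end of the path in the gas phase reads 22.2 kcal/mol at B3LYP-D3(BJ)/def2-SVP, 24.8 kcal/mol at B3LYP-D3(BJ)/6-31G(d), 29.9 kcal/mol at PBE0-D3(BJ)/def2-SVP, 31.4 kcal/mol at ωB97X-D/def2-SVP and 26.4 kcal/mol at B3LYP-D3(BJ)/def2-TZVP.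

What does a surrounding medium do? Here the calculation says that the barrier, counted from the reactant at its lowest located minimum, rises by 1.1 kcal/mol on the way from the gas phase into a conductor-like polarizable continuum model of acetonitrile, at B3LYP-D3(BJ)/def2-SVP, in electronic energy.

And where does the step end? The computed step closes with a 5.1 kcal/mol reaction energy at B3LYP-D3(BJ)/def2-TZVP//B3LYP-D3(BJ)/def2-SVP in the gas phase, in electronic energy, between the minima at the two ends of the path. For steps of this kind the more reliable ωB97M-V/def2-TZVP puts the barrier about 10 kcal/mol higher than B3LYP-D3(BJ)/def2-TZVP does, which would make it about 36 kcal/mol for this step. ωB97M-V/def2-TZVP also gives this step a reaction energy of +10.8 kcal/mol.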